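`O=C1C=CC(=O)[CH:2]=[C:9]1F.C[C:4](=[O:3])[O:7][OH:1]`

Let us start with the bonds. C9-O1 forms and C2-O1 forms, which closes the three-membered epoxide ring of `O=C1C=CC(=O)[C@@:9]2(F)[O:1][C@@H:2]12` on the fluorine-bearing edge of the quinone `O=C1C=CC(=O)[C:9](F)=[CH:2]1`. The oxygen O1 comes from the peracid `C[C:4](=[O:3])[O:7][OH:1]`, where it carries H1 and is tied to O7. O1-O7 breaks and O1-H1 breaks, while H1-O3 forms, and that leaves acetic acid, `C[C:4](=[O:7])[OH:3]`. In the drawing C9-C2 drops to a single bond. Within the acid, O7-C4 rises to a double bond and C4-O3 drops to a single bond, so O7 becomes the carbonyl oxygen and O3 the hydroxyl oxygen. Here is the whole step with its labels: `O=C1C=CC(=O)[CH:2]=[C:9]1F.C[C:4](=[O:3])[O:7][OH:1]>>O=C1C=CC(=O)[C@H:2]2[C@:9]1(F)[O:1]2.C[C:4]([OH:3])=[O:7]`.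

We have the saddle point and the minima on both sides, all optimised at B3LYP-D3(BJ)/def2-SVP in the gas phase. On these structures we then take single points at four other levels. What do we want to know? How high is the barrier at the geometry's own level? What does each other level make of it? And by how much does each one differ from the first?

A word on conventions as we turn to energies: energies are given in electronic energy at B3LYP-D3(BJ)/def2-SVP in the gas phase, unless something else is named, and a barrier is counted from the separated molecules. For the oxygen transfer to the quinone the optimisation level yields a 17.3 kcal/mol barrier in electronic energy above the separated molecules at B3LYP-D3(BJ)/def2-SVP in the gas phase. Now we walk through the other levels, one name after another. Our second entry on the board is a 21.2 kcal/mol barrier in electronic energy above the separated molecules at B3LYP/6-31G(d)//B3LYP-D3(BJ)/def2-SVP in the gas phase. Next to it we write a 17.1 kcal/mol barrier in electronic energy above the separated molecules at B3LYP-D3(BJ)/6-31G(d)//B3LYP-D3(BJ)/def2-SVP in the gas phase. The next single point delivers a 23.7 kcal/mol barrier in electronic energy above the separated molecules at PBE0-D3(BJ)/def2-TZVP//B3LYP-D3(BJ)/def2-SVP in the gas phase. The remaining one comes out as a 31.1 kcal/mol barrier in electronic energy above the separated molecules at ωB97X-D/def2-TZVP//B3LYP-D3(BJ)/def2-SVP in the gas phase.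

The reaction energies get a column of their own. At the geometry's own level we find a -42.9 kcal/mol reaction energy in electronic energy between the separate, relaxed molecules of the two sides at B3LYP-D3(BJ)/def2-SVP in the gas phase. Below it we note a -40.8 kcal/mol reaction energy in electronic energy between the separate, relaxed molecules of the two sides at B3LYP/6-31G(d)//B3LYP-D3(BJ)/def2-SVP in the gas phase. Then comes a -40.9 kcal/mol reaction energy in electronic energy between the separate, relaxed molecules of the two sides at B3LYP-D3(BJ)/6-31G(d)//B3LYP-D3(BJ)/def2-SVP in the gas phase. After that we enter a -45.2 kcal/mol reaction energy in electronic energy between the separate, relaxed molecules of the two sides at PBE0-D3(BJ)/def2-TZVP//B3LYP-D3(BJ)/def2-SVP in the gas phase. The column closes with a -46.1 kcal/mol reaction energy in electronic energy between the separate, relaxed molecules of the two sides at ωB97X-D/def2-TZVP//B3LYP-D3(BJ)/def2-SVP in the gas phase.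

Now the differences in the barrier, in the same order of levels. Set against B3LYP-D3(BJ)/def2-SVP, B3LYP/6-31G(d)//B3LYP-D3(BJ)/def2-SVP raises the barrier, counted from the separated molecules, by 3.9 kcal/mol, both in electronic energy in the gas phase. Set against B3LYP-D3(BJ)/def2-SVP, B3LYP-D3(BJ)/6-31G(d)//B3LYP-D3(BJ)/def2-SVP moves the barrier, counted from the separated molecules, by 0.3 kcal/mol, which counts as about the same, both in electronic energy in the gas phase. Set against B3LYP-D3(BJ)/def2-SVP, PBE0-D3(BJ)/def2-TZVP//B3LYP-D3(BJ)/def2-SVP raises the barrier, counted from the separated molecules, by 6.4 kcal/mol, both in electronic energy in the gas phase. Set against B3LYP-D3(BJ)/def2-SVP, ωB97X-D/def2-TZVP//B3LYP-D3(BJ)/def2-SVP raises the barrier, counted from the separated molecules, by 13.8 kcal/mol, both in electronic energy in the gas phase.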